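`CO[B:7](OC)[CH2:1][C:4]#[CH:6].CC(C)(Br)[CH:2]=[O:9]>>CO[B:7](OC)[O:9][C@H:2](C(C)(C)Br)[CH:6]=[C:4]=[CH2:1]`

`CO[B:7](OC)[CH2:1][C:4]#[CH:6].CC(C)(F)[CH:2]=[O:9]>>CO[B:7](OC)[O:9][C@H:2](C(C)(C)F)[CH:6]=[C:4]=[CH2:1]`

One class holds both reactions shown: taken from left to right as drawn, either one is a propargylboration of an aldehyde, in which the far end of the triple bond takes the carbonyl carbon over a ring of six.

Bromine in the bromo member, fluorine in the fluoro member: that one atom is the single change between the two drawings. On the left-hand side of each member stand two molecules. One is common to both: boron B7 carries two methoxy groups and is bonded to the methylene carbon C1, and C1 is bonded to C4 of the triple bond C6-C4, with C6 as the chain's far end. The other is an aldehyde, with C2 doubly bonded to O9 and singly bonded to a carbon that carries two methyl groups and the halogen. On the right-hand side of each member stands one molecule, in which C1, C4 and C6 form an allene and C2 links C6 to O9, with the boron on O9. The right-hand side has the new bonds C6-C2 and B7-O9, and C1-B7 is gone. The drawn orders differ as well: C6-C4 is triple on the left and double on the right, C4-C1 is single on the left and double on the right, and O9-C2 is double on the left and single on the right. On both sides of each member the halogen stands on the carbon bonded to C2: it is on none of the atoms whose bonds change, and its carbon is next to one of them, C2.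

Either member's reaction energy is a difference between the separate, relaxed molecules of the two sides: right-hand side less left-hand side; which member has the lower, that is the more negative, reaction energy is said only for differences above 1.0 kcal/mol; reactants and products keep the structures optimised at B3LYP-D3(BJ)/def2-SVP, where their harmonic frequencies are computed as well; the level B3LYP-D3(BJ)/def2-SVP and the gas phase are common to the four reaction energies; free energy is meant at 298.15 K, with each molecule as an ideal gas at 1 atm; where two molecules become one, the free motion of two is traded for vibration in one, and the entropy so lost puts the reaction energy in free energy above the electronic one. The bromo member has a reaction energy of -49.1 kcal/mol in electronic energy, the fluoro member one of -51.5 kcal/mol, so that the fluoro member lies 2.4 kcal/mol lower. In free energy the reaction energy of the bromo member is -33.6 kcal/mol and that of the fluoro member -34.9 kcal/mol, so that the fluoro member lies 1.3 kcal/mol lower. The difference, the fluoro member's reaction energy less the bromo member's, is itself a reaction energy: that of a formal exchange, the fluoro member's reaction run forwards and the bromo member's run backwards. From electronic energy to free energy, +15.5 kcal/mol is the shift of the bromo member's reaction energy and +16.6 kcal/mol that of the fluoro member's; the difference was -2.4 kcal/mol and becomes -1.3 kcal/mol: a change of 1.1 kcal/mol. The count for this class covers 37 pairs built from 41 reactions: one reaction energy shifts by 16.4 kcal/mol and a pair's difference by 1.0 kcal/mol (median sizes); in eight pairs out of ten the difference changes by 1.3 kcal/mol at most; 26 pairs can be ranked in electronic energy, and in free energy the ranking is unchanged in 23, reversed in none and lost, as too close, in 3; the pairs counted for the class include this pair. On a further pair from this class, the difference in free energy can be put equal to the one in electronic energy, a rule that is off by 1.3 kcal/mol or less eight times out of ten; the lower member stays the lower in 23 of 26 pairs that can be ranked; single reaction energies are shifted at least twice as much, 16.4 kcal/mol against 1.0 kcal/mol in the median; the accuracy of the harmonic treatment is not what these counts test. In this pair the difference changes by 1.1 kcal/mol, within the rule's 1.3 kcal/mol; the fluoro member stays the lower member, in electronic energy and in free energy.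

How often such an estimate holds was counted on some computed cases of the class; for further cases it may hold less often.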